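Which groups do you find at the reacting atoms of `C[C:9]#[N+:5][C-:1](c1ccccc1)[CH:6]=[CH2:2]>>C[C:9]1=[N:5][C:1](c2ccccc2)=[CH:6][CH2:2]1`? On the left, C9 carries a methyl group and is triple-bonded to N5, which bears the formal positive charge. N5 is joined to C1, the carbon with the formal negative charge, and C1 carries a phenyl group and a vinyl group, whose inner carbon is C6 and whose methylene end is C2. The step drawn here, read from left to right, is a 1,5-electrocyclisation of a C-vinyl nitrile ylide. What is the molecule on the left, then? You are looking at an open chain with its two opposite charges on neighbouring atoms, and the phenyl group holds its only ring. And the molecule on the right? It is a neutral five-membered ring built from C9, N5, C1, C6 and C2, with a phenyl group as its substituent at C1 and a methyl group at C9. Which bond is new? C9-C2 forms, and none breaks. What happens to the drawn bonds next to it? The triple bond C9-N5 becomes a double bond, C6-C2 drops to a single bond, and C1-C6 rises to a double bond. C2 is now a ring methylene bonded to C9 and C6. The geometries come from B3LYP-D3(BJ)/def2-SVP and stay the same at both levels; a reaction energy is the difference between the reactant and the product, each at its lowest located minimum; the comparison is of electronic energies in the gas phase. The reaction energy of this step is -43.0 kcal/mol at B3LYP-D3(BJ)/def2-SVP, -41.8 kcal/mol at B3LYP-D3(BJ)/def2-TZVP: the reaction energy shifts by +1.2 kcal/mol. In this class, with 99 steps counted, the shift has its median at +1.2 kcal/mol; +0.6 kcal/mol to +1.9 kcal/mol holds eight of ten; this step, one of those counted, lies inside that span. On a further step of the class, add 1.2 kcal/mol to the value at B3LYP-D3(BJ)/def2-SVP, and the result estimates its reaction energy at B3LYP-D3(BJ)/def2-TZVP; the margin is 0.7 kcal/mol (how far the span above reaches from its median); the margin is on the shift between the two levels alone, not on how accurate either level is. Worked on this step, -43.0 kcal/mol plus 1.2 kcal/mol makes -41.8 kcal/mol: the value at B3LYP-D3(BJ)/def2-TZVP, to the tenth. With the geometries unchanged, a better level, ωB97M-V/def2-TZVP, gives this step a reaction energy of -52.1 kcal/mol.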